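`C[C@H:5]([C:6](C(F)(F)F)=[O:9])[Si:3](C)(C)C`

Next to the carbonyl carbon C6, which carries a trifluoromethyl group, stands C5, which carries a methyl group, one hydrogen and the trimethylsilyl group through Si3; the reaction as drawn is `C[C@H:5]([C:6](C(F)(F)F)=[O:9])[Si:3](C)(C)C>>C/[CH:5]=[C:6](\C(F)(F)F)[O:9][Si:3](C)(C)C`. The step drawn here, read from left to right, is a 1,3-shift of a silyl group from carbon to oxygen.

The left side is a ketone with the silicon attached at the carbon beside the carbonyl group, and C5 is a stereocentre there, with one configuration drawn. The right side is a silyl enol ether: an alkene between C5 and C6, whose oxygen O9 stands on C6 and joins it to Si3. Si3 passes from C5 to O9: Si3-O9 is the new bond on the product side, and Si3-C5 is lost. C5-C6, single in the ketone, rises to a double bond. C6-O9, double in the ketone, drops to a single bond. C5 is no stereocentre on the product side; there the double bond has a drawn geometry instead, with the methyl group on C5 cis to the trifluoromethyl group on C6 and trans to O9.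

The geometries come from B3LYP-D3(BJ)/def2-SVP and stay the same at both levels; reaction energies are differences between the reactant and the product, each at its lowest located minimum; the energies are electronic, in the gas phase. For this step the calculation gives a reaction energy of -14.2 kcal/mol at B3LYP/def2-SVP and of -11.6 kcal/mol at B3LYP-D3(BJ)/def2-SVP; that is a shift of +2.6 kcal/mol. Within the class, over 203 counted steps, the shift has its median at +1.4 kcal/mol; +0.2 kcal/mol to +2.8 kcal/mol holds eight of ten; this step is among those counted and lies inside that span. Given a further step of the class, its reaction energy at B3LYP/def2-SVP plus 1.4 kcal/mol stands for the one at B3LYP-D3(BJ)/def2-SVP, give or take 1.4 kcal/mol (how far the span above reaches from its median); the margin is on the shift between the two levels alone, not on how accurate either level is. For this step the rule yields -14.2 kcal/mol plus 1.4 kcal/mol, that is -12.8 kcal/mol; at B3LYP-D3(BJ)/def2-SVP the calculation gives -11.6 kcal/mol; 1.2 kcal/mol apart, inside the margin.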